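Question: for the insertion of `O=CO` into `O=C1CNC1=O` to give `O=C1CNC(=O)C(O)O1`, what did a forecast from the structures alone say about the saddle point and the barrier, and what does the calculation give?

The forecaster saw the drawn structures, the list of bonds that change, and the method and medium. It saw none of the calculated quantities. The labelled reaction is `O[CH:1]=[O:6].O=[C:5]1NC[C:4]1=O>>O=[C:5]1NC[C:4](=O)[O:6][CH:1]1O`. The structures as drawn show this. The acid carries a formyl carbon C1 that is doubly bonded to O6 and also bears a hydroxyl group. The other reactant is a ring of four atoms in which two carbonyl carbons, C4 and C5, are neighbours. C5 is bonded to the ring nitrogen, and C4 to the methylene group. Between reactants and product, C1-C5 forms, C4-O6 forms and C4-C5 breaks. C1-O6 drops to a single bond. In the product, C1 and O6 stand between C5 and C4, so the ring of four atoms has become a ring of six. The reacting atoms C1, O6, C4 and C5 form a ring of four atoms at the transition state.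

The forecaster reasoned that a four-centre exchange of this kind should be costly, because the orbitals involved could not all overlap well at once. It reasoned that neither reactant would be activated for this pairing, since it judged C4, C5 and C1 all to be poor in electrons. It thought that the hydroxyl group on C1 would help O6 only slightly. The forecaster held that relief of the small ring would pull toward the product, but that this relief should arrive only once C4-C5 is largely gone. From this it expected a high barrier. For the geometry, the forecaster argued that the ring bond C4-C5 should be well stretched, because it expected that bond to give way readily once new contacts appear. It expected the new C4-O6 contact to be still long. The forecaster pictured the old bond and the new bonds at roughly equal stages of their change, and it therefore guessed a central transition state.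

Now the calculation, geometry before energy. The saddle point shows 2.22 Å for C1-C5 and 1.71 Å for C4-O6 and 2.08 Å for C4-C5 at the transition state. For what comes next, by bond order is meant the Wiberg bond order in the IAO basis, by charge the IAO charge, at B3LYP-D3(BJ)/def2-SVP on the data set's geometries. The calculation gives a C4-C5 bond order of 0.32 at the transition state, beside a C4-O6 bond order of 0.49 and a C1-C5 bond order of 0.25. For the carbonyl bond of the acid it gives a C1-O6 bond order of 1.22. On how far each has come: C4-C5 has made 63% of its change in bond order, and C4-O6 has made 44% of its change in bond order. For the carbon-carbon bond that is made, C1-C5 has made 28% of its change in bond order. On the pair of carbon-carbon bonds: at the transition state, C4-C5 is further along than C1-C5. These two bonds lie further apart in their progress than the roughly equal stages that the forecaster pictured. Over the whole set, on average the three forming and breaking bonds stand at 45% of their change in bond order at the transition state, and the calculation gives a synchronicity of 0.80 at the transition state. The charges it gives on the four reacting atoms are 0.41 e on C4 at the transition state, 0.27 e on C5 and 0.38 e on C1, with -0.46 e on O6.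

The question of height remains. On the convention: what follows is electronic energy at B3LYP-D3/TZVP in the gas phase wherever nothing else is named, with each barrier counted from the separate reactants, each as the data set optimised it on its own. The energies are the RGD1 data set's own, at B3LYP-D3/TZVP; the set assigned the saddle point to this reaction with a trained classifier and reports no path followed from it at a DFT level; bond orders and charges are ours, at B3LYP-D3(BJ)/def2-SVP on the data set's geometries. The calculation gives a barrier of 41.5 kcal/mol in electronic energy at B3LYP-D3/TZVP in the gas phase (above the separate reactants, each as the data set optimised it on its own). For the balance of the two sides it gives a reaction energy of -28.9 kcal/mol in electronic energy at B3LYP-D3/TZVP in the gas phase (between the molecules of the two sides, each as the data set optimised it on its own). For the way back it gives a reverse barrier of 70.4 kcal/mol in electronic energy at B3LYP-D3/TZVP in the gas phase (above the product as the data set optimised it on its own).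

The verdicts, item by item. On the breaking ring bond: the blind forecast of 2.05 Å for C4-C5 at the transition state came out 0.03 Å too short, which counts as a hit. On the new carbon-oxygen bond: the forecast of 1.90 Å for C4-O6 came out 0.19 Å too long. On the place of the saddle point: the blind forecast that the transition state would be central holds: the saddle point is central. On the height: the blind forecast of 55.0 kcal/mol for the barrier in electronic energy at B3LYP-D3/TZVP in the gas phase (above the separate reactants, each as the data set optimised it on its own) came out 13.5 kcal/mol too high.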